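`COC[C@H:3](C)[OH:4].CC/[CH:1]=[N:2]/C`

C3 carries a methyl group, a methoxymethyl group, the hydroxyl oxygen O4 with its hydrogen H4, and the hydrogen H3. The imine carbon C1 carries an ethyl group and one hydrogen of its own, and the imine nitrogen N2 carries a methyl group. The step as drawn is `COC[C@H:3](C)[OH:4].CC/[CH:1]=[N:2]/C>>COC[C:3](C)=[O:4].CC[CH2:1][NH:2]C`. As drawn, from left to right, this step is an uncatalysed transfer of two hydrogens from an alcohol to an imine. Read off the drawing, H3-C3 and O4-H4 break, H3-C1 and H4-N2 form, C3-O4 rises to a double bond and C1-N2 drops to a single bond.

From these structures alone, one would expect a costly step with no acid, base or metal to help. The forecaster reasoned that the cyclic arrangement would carry the whole burden. It argued that the basic nitrogen would accept H4 readily and that this proton transfer would assist the move of H3. The forecaster reasoned that a ring through C3, H3, C1, N2, H4 and O4 would couple the two hydrogen motions. It expected a single saddle and one stage with no intermediate plateau. The forecaster expected H3-C3 to change before H3-C1. It reasoned that H3-C3 would have to stretch and C3-O4 would have to shorten before C1 was close enough to bond to H3. The transition state should lie roughly midway with both hydrogens partly transferred.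

Now to the calculation. Energies are given in electronic energy at B3LYP-D3(BJ)/def2-SVP in the gas phase and a barrier is counted from the complex of the two partners, unless something else is named. Bond orders are Wiberg bond orders in the IAO basis and charges are IAO charges.

Start with the four bonds at H3 and H4. At 5% of the stretch of the path in which the bonds change, the electronic energy at B3LYP-D3(BJ)/def2-SVP in the gas phase is 16.6 kcal/mol above the complex of the two partners, with H3-C1 at 1.81 Å (bond order 0.07), H4-N2 at 1.62 Å (0.15), H3-C3 at 1.11 Å (0.85), O4-H4 at 0.99 Å (0.72).

Where does the transition state lie on this stretch? 43% of the stretch of the path in which the bonds change lies before the transition state.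

How far have the bonds at H3 and H4 moved at that saddle point? At 43% of the stretch of the path in which the bonds change, the electronic energy at B3LYP-D3(BJ)/def2-SVP in the gas phase is 31.0 kcal/mol above the complex of the two partners, with H3-C1 at 1.52 Å (bond order 0.33), H4-N2 at 1.15 Å (0.59), H3-C3 at 1.27 Å (0.58), O4-H4 at 1.36 Å (0.30). On where that saddle point stands: the blind forecast that the transition state would be central holds: early or late is judged here by the bond orders: on average the four forming and breaking bonds have come 49% of their way at the transition state (early under 40%, late over 60%), which makes it central; the place on the way, in per cent of the stretch, is a second measure.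

The climb to it comes out as a barrier of 36.9 kcal/mol at ωB97M-V/def2-TZVP//B3LYP-D3(BJ)/def2-SVP in the gas phase, in electronic energy, above the complex of the two partners. Its counterpart on the path itself is a barrier of 31.0 kcal/mol at B3LYP-D3(BJ)/def2-SVP in the gas phase, in electronic energy, above the complex of the two partners. The blind forecast of 32.0 kcal/mol for the barrier in electronic energy above the complex of the two partners at B3LYP-D3(BJ)/def2-SVP in the gas phase proved 1.0 kcal/mol too high, which counts as a hit.

Do the two bonds at H3 change together or one after the other? H3-C3 has made half of its change by 49% of the stretch of the path in which the bonds change, and H3-C1 has made half of its change by 50% of that stretch. At H4, O4-H4 has made half of its change by 38% of that stretch, and H4-N2 has made half of its change by 38% of that stretch. As for the sequence of the two changes at that first hydrogen, the blind forecast that H3-C3 would change before H3-C1 along the path stays open: the calculation does not settle it. The forecast that the path would run in one stage holds: along the path the bonds change in one stage.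

Further on, look at H3 and H4 once more. At 93% of the stretch of the path in which the bonds change, the electronic energy at B3LYP-D3(BJ)/def2-SVP in the gas phase is 9.7 kcal/mol above the complex of the two partners, with H3-C1 at 1.12 Å (bond order 0.86), H4-N2 at 1.02 Å (0.85), H3-C3 at 1.90 Å (0.06), O4-H4 at 1.77 Å (0.06). The path goes on beyond the point at 93% of that stretch: the energy there is still 11.8 kcal/mol above the minimum at the product end of the path. The step has a reaction energy of -2.1 kcal/mol at B3LYP-D3(BJ)/def2-SVP in the gas phase, in electronic energy, between the minima at the two ends of the path.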